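The ethoxy member: `CCO[C:6]1=[CH:5][CH:8]=[CH:4][C:1](C)(C)[S:3]1>>CCO[C:6](/[CH:5]=[CH:8]\[CH:4]=[C:1](C)C)=[S:3]`. The acetoxymethyl member: `CC(=O)OC[C:6]1=[CH:5][CH:8]=[CH:4][C:1](C)(C)[S:3]1>>CC(=O)OC[C:6](/[CH:5]=[CH:8]\[CH:4]=[C:1](C)C)=[S:3]`.

The two reactions shown share their class: either one, taken from left to right as drawn, is a six-electron ring opening of a 2H-thiopyran, in which the bond from sulfur to the saturated ring carbon breaks, to an open-chain thiocarbonyl compound with a cis middle double bond.

Both the ethoxy member and the acetoxymethyl member have on the left-hand side the same six-membered ring of one sulfur and five carbons, with two methyl groups on its saturated carbon. In that ring, S3 is bonded to C1 and to C6, and the carbons run from C6 through C5, C8 and C4 to C1, with double bonds at C5-C6 and C4-C8. The right-hand side of each reaction is an open chain, with a thiocarbonyl group at one end and the carbon bearing the two methyl groups at the other. For both members the drawn changes are the same. S3-C1 breaks, which opens the ring. S3-C6, C1-C4 and C8-C5 each rise to a double bond. C4-C8 and C5-C6 each drop to a single bond. The one group that is changed stands on C6, an atom whose bonds change. In the ethoxy member it is an ethoxy group, bonded to C6 through its oxygen. In the acetoxymethyl member it is an acetoxymethyl group, bonded to C6 through its methylene carbon, which carries the ester oxygen. On the left-hand side C6 holds this group as a ring carbon, and on the right-hand side as the thiocarbonyl carbon.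

Two reaction energies within 1.0 kcal/mol of each other are too close to call; otherwise the more negative one is named as the lower; the four numbers rest on the structures optimised at B3LYP-D3(BJ)/def2-SVP; for both members the reaction energy is taken between the reactant and the product, each at its lowest located minimum, right-hand side less left-hand side; gas phase and electronic energy are common to the four reaction energies.

The reaction energies at B3LYP-D3(BJ)/def2-SVP are -1.3 kcal/mol (the ethoxy member) and 13.2 kcal/mol (the acetoxymethyl member); the ethoxy member's reaction energy is the lower of the two, by 14.5 kcal/mol.

At B3LYP-D3(BJ)/def2-TZVP the ethoxy member shows a reaction energy of -0.9 kcal/mol, the acetoxymethyl member one of 12.8 kcal/mol: a difference of 13.7 kcal/mol, and the ethoxy member lies lower.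

Subtracting the ethoxy member's reaction energy from the acetoxymethyl member's gives the energy of a formal exchange: the acetoxymethyl member's reaction forwards, the ethoxy member's backwards.

The ethoxy member's reaction energy shifts by +0.4 kcal/mol between B3LYP-D3(BJ)/def2-SVP and B3LYP-D3(BJ)/def2-TZVP; the acetoxymethyl member's shifts by -0.4 kcal/mol; the difference was +14.5 kcal/mol and becomes +13.7 kcal/mol: a change of 0.8 kcal/mol.

For 263 pairs from 242 reactions of the class, a reaction energy shifts by 0.6 kcal/mol in the median, a difference by 0.4 kcal/mol (sizes only); eight in ten differences change by 0.7 kcal/mol at most; a lower member is named at B3LYP-D3(BJ)/def2-SVP in 222 pairs; at B3LYP-D3(BJ)/def2-TZVP that member stays lower in 216, gives way in none, and the call is too close in 6; this pair was itself counted.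

In the case of one more pair from this class, estimate the difference at B3LYP-D3(BJ)/def2-TZVP by the one at B3LYP-D3(BJ)/def2-SVP; eight times out of ten the two lie within 0.7 kcal/mol; in 216 of the 222 ranked pairs the lower member stays the same; for a single reaction energy the median shift is 0.6 kcal/mol, above the difference's 0.4 kcal/mol yet under two times that; the counts compare one setting with the other and give no verdict on either level.

For this pair the rule is off by 0.8 kcal/mol, a miss outside the 0.7 kcal/mol that covers eight pairs in ten; the ethoxy member stays the lower member, at B3LYP-D3(BJ)/def2-SVP and at B3LYP-D3(BJ)/def2-TZVP.

How often such an estimate holds was counted on some computed cases of the class; for further cases it may hold less often.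

With the geometries unchanged, a better level, ωB97M-V/def2-TZVP, gives reaction energies of +5.5 kcal/mol for the ethoxy member and +20.2 kcal/mol for the acetoxymethyl member. In electronic energy the step for the ethoxy member is therefore uphill, not downhill.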